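Which bonds must be made and which must lose order in `CCC/[C:5](C)=[S+:1]/[O-:8].FC(F)[C:3]#[CH:4]>>CCC[C@@:5]1(C)[S:1][O:8][C:3](C(F)F)=[CH:4]1`, and what is the barrier of this step?

As drawn, from left to right, this step is a 1,3-dipolar cycloaddition of a sulfine (a thiocarbonyl oxide) to an alkyne.

Two new bonds have to be made, C5-C4 and O8-C3. C5-S1 drops to a single bond from the double bond drawn in the sulfine, and C4-C3 passes from the triple bond of the alkyne to a double bond. S1-O8 is drawn as a single line on both sides of the arrow, and the reaction as drawn breaks its link between S1 and O8 nowhere.

The sulfine is a chain of three atoms, C5, S1 and O8, with S1 in the centre. It carries a formal positive charge on S1 and a formal negative charge on O8. C5, at the carbon end of the chain, bears a methyl group and a propyl group. The alkyne is terminal: C4 bears one hydrogen, and C3 bears a difluoromethyl group, whose carbon stands outside the reacting atoms. The two ends of the chain meet the two alkyne carbons in one definite way, C5 at the hydrogen-bearing C4 and O8 at C3.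

What is new in the product is a five-membered ring of S1, O8, C3, C4 and C5, drawn with no formal charges. C5 now bears four different neighbours, propyl, methyl, S1 and C4, and is drawn as one configuration of a stereocentre. C3 now bears O8 beside its difluoromethyl group, and the C3-C4 double bond lies within the ring.

Gas phase, electronic energies, barriers from the separated molecules; the geometries come from B3LYP-D3(BJ)/def2-SVP.

At B3LYP-D3(BJ)/def2-SVP this step's barrier is 12.2 kcal/mol, at B3LYP-D3(BJ)/def2-TZVP 20.1 kcal/mol: a move by +7.9 kcal/mol.

Among the 571 steps of its class computed alike the median move is +8.2 kcal/mol; between +6.9 kcal/mol and +9.8 kcal/mol lie eight of ten: this step lies inside that span.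

Add the class's median to a barrier at B3LYP-D3(BJ)/def2-SVP: in eight of ten or more of these steps the sum lay within 1.6 kcal/mol of the barrier at B3LYP-D3(BJ)/def2-TZVP; on a next step of the class allow for as much.

This step's own sum, 20.4 kcal/mol, misses its barrier at B3LYP-D3(BJ)/def2-TZVP by 0.3 kcal/mol: within the allowance; without the median added the miss is 7.9 kcal/mol; this step is itself among the 571 steps counted.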